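`C[Si](C)(C)C[C:3](/[CH:7]=[N:4]/C)=[N+:2]=[N-:8]`

Which bonds have to be made and broken, N4-N8 among them, to pass from left to right in `C[Si](C)(C)C[C:3](/[CH:7]=[N:4]/C)=[N+:2]=[N-:8]>>C[Si](C)(C)C[c:3]1[cH:7][n:4](C)[n:8][n:2]1`?

The step drawn here, read from left to right, is a ring closure of an alpha-diazoimine to a 1,2,3-triazole.

What stands on the left? It is an open chain in which C3 belongs to a diazo group and is also bonded to the imine carbon C7. In the diazo group, N2 is the inner nitrogen, with a formal positive charge, and N8 is the outer nitrogen, with a formal negative charge. The imine is the double bond N4-C7.

What stands on the right? It is a neutral five-membered ring of three nitrogens and two carbons, with no formal charge on any ring atom.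

Which bond is new, and which is gone? N4-N8 forms, joining the imine nitrogen to the outer diazo nitrogen, and this new bond closes the ring. As drawn, no bond is lost.

Which drawn bonds change their order? In a Kekulé drawing of the ring, N4-C7 and C3-N2 drop to single bonds and C7-C3 rises to a double bond.

What sits at the reacting atoms? N4 bears a methyl group, while N8 bears no substituent. C7 bears a hydrogen, and C3 bears the trimethylsilylmethyl group.

Both reaction energies are differences between the reactant and the product, each at its lowest located minimum, product side less reactant side; the geometries, the harmonic frequencies and the energies all come from one level, B3LYP-D3(BJ)/def2-SVP in the gas phase; throughout this class one molecule becomes another. The correction of this step is +2.0 kcal/mol: its reaction energy is -22.8 kcal/mol in electronic energy and -20.8 kcal/mol with zero-point energy. Every vibration keeps some energy even at absolute zero, its zero-point energy; as many molecules leave as entered, and what changes is how stiff the vibrations are. Leaving the class aside and counting all 14,077 computed steps in which one molecule becomes another, none larger than 26 non-hydrogen atoms, the median of the corrections is 0.0 kcal/mol and four in five fall between -0.9 kcal/mol and +1.8 kcal/mol; where no class is known, nothing is added to the electronic reaction energy; keep a margin of 1.8 kcal/mol. For the 92 steps counted in this class alone the correction has a median of +2.1 kcal/mol and spans +1.8 kcal/mol to +2.5 kcal/mol in four cases of five; this step lies inside that range. Knowing the class sharpens the estimate: add 2.1 kcal/mol to the electronic reaction energy of a further step to reach the one with zero-point energy, margin 0.4 kcal/mol, that range's farthest reach from its median; it is the correction's spread that the margin measures: how accurate the reaction energy is at this level is another matter. Worked on this step, the rule by the count of molecules keeps -22.8 kcal/mol; computed: -20.8 kcal/mol; 2.0 kcal/mol apart, outside the count's margin of 1.8 kcal/mol. The class's rule, worked likewise: -22.8 kcal/mol plus 2.1 kcal/mol gives -20.7 kcal/mol, 0.1 kcal/mol from the computed -20.8 kcal/mol, inside the class's margin of 0.4 kcal/mol; of the two the class's rule lands nearer.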